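The question asks which bonds change in the step `O[C:7]1=[C:8](O)C[O:6][C:5]1=[O:4]>>O[C:7](=[C:5]=[O:4])[C@@:8]1(O)C[O:6]1` and what barrier two kinds of calculation assign to it.

The steps classed with this one are steps that start from one molecule, taken from two public data sets and computed anew; they share one pattern of bonds with it: a carbon-oxygen bond forms, a carbon-oxygen bond breaks, a carbon-carbon single bond becomes a double bond and a carbon-carbon double bond becomes a single bond. The class takes in which changing bonds share an atom and leaves out all else in a structure; in size the members go up to 10 non-hydrogen atoms.

In the reactant, a five-membered lactone, C7 and C8 are the two carbons of the ring double bond, and each bears a hydroxyl group. C7 is also bonded to the carbonyl carbon C5, which carries O4 and the ring oxygen O6. C8 is also bonded to the methylene group of the ring, and the other neighbour of that methylene group is O6. O6 is the atom that changes partner: C5-O6 breaks, which opens the lactone ring, and C8-O6 forms. C7-C8 drops to a single bond, and C5-C7 rises to a double bond. The product is a ketene joined to an epoxide. In its new three-membered ring, O6 bridges C8 and the methylene carbon, and C8 now bears its hydroxyl group, O6 and C7. In the ketene, C5 is doubly bonded to both C7 and O4, and C7 bears its hydroxyl group. At the saddle point, four of the five labelled atoms form a ring, and the other labelled atom lies outside it.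

Counted from the minimum at the reactant end of the path: electronic energies, gas phase, geometries from B3LYP-D3(BJ)/def2-SVP throughout. 79.3 kcal/mol at M06-2X/def2-TZVP, 75.8 kcal/mol at ωB97M-V/def2-TZVP: this step's barrier moves by -3.5 kcal/mol between the two. Its class, 302 steps computed alike, has a median of -3.6 kcal/mol for that change, with eight of ten from -4.7 kcal/mol to -2.9 kcal/mol: this step lies inside that span. In eight of ten or more of these steps the class's median, added to the barrier at M06-2X/def2-TZVP, gave the barrier at ωB97M-V/def2-TZVP to within 1.1 kcal/mol: on a next step of the class computed alike allow for that much. Left as it stands, this step's 79.3 kcal/mol at M06-2X/def2-TZVP lies 3.5 kcal/mol from its barrier at ωB97M-V/def2-TZVP; the class's median added gives a sum of 75.7 kcal/mol, 0.1 kcal/mol away: within the allowance. This step is one of the 302 steps counted.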